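In `[N-:1]=[N+:5]=[O:8].COC(=O)O[CH:9]=[C:3](C)C>>COC(=O)O[C@H:9]1[O:8][N:5]=[N:1][C:3]1(C)C`, two bonds have to be made, O8-C9 and N1-C3, while O8-N5 drops to a single bond and C9-C3 drops to a single bond. No pair of atoms bonded on the left side comes apart on the right. The step drawn here, read from left to right, is a 1,3-dipolar cycloaddition of nitrous oxide to an alkene. The three-atom partner, `[N-:1]=[N+:5]=[O:8]`, is a chain of N1, N5 and O8, with double bonds drawn on both sides of N5, a formal negative charge on the terminal N1 and a formal positive charge on the central N5. The alkene partner, `COC(=O)O[CH:9]=[C:3](C)C`, has its double bond between C9 and C3. C9 carries one hydrogen and an oxygen of a methyl carbonate group, and C3 carries two methyl groups. The right side is a single molecule, `COC(=O)O[C@H:9]1[O:8][N:5]=[N:1][C:3]1(C)C`, with no formal charge on any atom as drawn. It contains a five-membered ring of C9, O8, N5, N1 and C3, whose one double bond lies between N5 and N1. In this ring, C9 is bonded to two oxygen atoms, O8 and the carbonate oxygen, and is drawn as a stereocentre with one configuration. C3 is bonded to N1, to C9 and to its two methyl groups. Each reaction energy is taken between the separate, relaxed molecules of the two sides; electronic energies in the gas phase are used throughout; the geometries come from B3LYP-D3(BJ)/def2-SVP and stay the same at both levels. From B3LYP-D3(BJ)/def2-SVP to B3LYP-D3(BJ)/def2-TZVP this step's reaction energy goes from -11.2 kcal/mol to -7.6 kcal/mol: a shift of +3.6 kcal/mol. In this class, with 284 steps counted, the median shift is +4.0 kcal/mol, with eight of ten between +3.4 kcal/mol and +4.7 kcal/mol; among those counted, this step lies inside that span. For a further step of this class, add 4.0 kcal/mol to the value at B3LYP-D3(BJ)/def2-SVP, and the result estimates that step's reaction energy at B3LYP-D3(BJ)/def2-TZVP; 0.7 kcal/mol is the margin (how far that span reaches from its median); what the margin covers is the shift's spread among the counted steps, not the error of either level. Worked on this step, -11.2 kcal/mol plus 4.0 kcal/mol makes -7.2 kcal/mol; the calculation at B3LYP-D3(BJ)/def2-TZVP has -7.6 kcal/mol, 0.4 kcal/mol away, inside the margin; without the median shift the two values lie 3.6 kcal/mol apart. B3LYP-D3(BJ)/def2-TZVP puts this step's reaction energy too high: on the same geometries ωB97M-V/def2-TZVP gives -17.4 kcal/mol.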